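Question: follow the addition of ethane, `C[CH3:7]`, to the partner `[H]/[N:4]=[NH+:3]\[C-:6]=C` along its path, and say where the transition state lies and what the barrier is.

Three bonds carry the reaction as drawn. C7-C6 forms, N4-H7 forms, and C7-H7 breaks. The labelled reaction is `C[CH3:7].[H]/[N:4]=[NH+:3]\[C-:6]=C>>C=[C:6]([NH:3][NH2:4])[CH2:7]C`. In ethane, C7 is a carbon that holds H7 and a methyl group. In the other partner, C6 bears a formal negative charge and is doubly bonded to a terminal methylene carbon; its neighbour N3 bears a formal positive charge and one hydrogen, and N3 is doubly bonded to N4, which holds one hydrogen of its own. In the product `C=[C:6]([CH2:7]C)[NH:3][NH2:4]`, C6 is bonded to C7, the formal charges are gone, N3 and N4 are joined by a single bond, and N4 has taken up H7. The N3-N4 bond thus drops to a single bond.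

Counting the atoms that take part, H7, C7, C6, N3 and N4, gives a ring of five atoms at the transition state. Ethane hands H7 to one end of the three-atom unit and its carbon C7 to the other end.

The open questions are these. Does the path run through a single stage or through several? Where in the stretch of bond changes does the transition state lie? How high is the barrier? At which points do the three bonds reach the middle of their change?

Two conventions come in here. For the bond changes, the bond orders are of Wiberg's kind, in the IAO basis. For the energies, the level is B3LYP-D3(BJ)/def2-SVP in the gas phase and the energies are given in electronic energy, unless something else is named; a barrier is counted from the complex of the two partners.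

On the number of stages, the calculation gives a plain answer: the path has a single stage.

The walk starts at the reactant end, where the thing to look at is the distance of C7 from C6, the distance of H7 from N4, and the state of the bond that still holds H7 on carbon. According to the calculation, 1% into the stretch of the path in which the bonds change, the electronic energy at B3LYP-D3(BJ)/def2-SVP in the gas phase stands at 13.0 kcal/mol above the complex of the two partners; C7-C6 is 2.60 Å long (bond order 0.04), N4-H7 is 1.88 Å long (0.06), C7-H7 is 1.10 Å long (0.90).

Next comes the top of the path. Its place is found by the calculation as follows: the transition state comes at 39% of the stretch of the path in which the bonds change, and judged by how far the bond changes have come, the transition state is central. The climb to it comes out as a barrier of 31.3 kcal/mol in electronic energy above the complex of the two partners at B3LYP-D3(BJ)/def2-SVP in the gas phase. A second level, applied to the same geometries, gives a barrier of 31.1 kcal/mol in electronic energy above the complex of the two partners at ωB97M-V/def2-TZVP//B3LYP-D3(BJ)/def2-SVP in the gas phase.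

How is the change spread over the three bonds? For the two bonds to hydrogen the calculation finds that C7-H7 reaches half of its change at 41% of the stretch of the path in which the bonds change, and that N4-H7 reaches half of its change at 41% of that stretch. For the carbon-carbon bond it finds that C7-C6 reaches half of its change at 47% of that stretch.

The last thing to look at lies on the product side of the path: where H7 now stands between C7 and N4, and what distance still separates C7 from C6. There the calculation shows that 76% into the stretch of the path in which the bonds change, the electronic energy at B3LYP-D3(BJ)/def2-SVP in the gas phase stands at -0.9 kcal/mol above the complex of the two partners; C7-C6 is 2.09 Å long (bond order 0.79), N4-H7 is 1.03 Å long (0.87), C7-H7 is 1.91 Å long (0.05).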